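Notes to self, reacting atoms as drawn in `C[CH:1](C)[N+:2](C)(CN)[O-:6]>>C[CH:1](C)[O:6][N:2](C)CN`: C1 is the isopropyl carbon, with two methyl groups and one hydrogen on it, and N2 is a positively charged nitrogen holding that isopropyl group, a methyl group, an aminomethyl group and O6. Sorted by what happens to the bonds, this step stands with steps that start from one molecule, from a public data set, recomputed alike, in which likewise a carbon-oxygen bond forms and a carbon-nitrogen bond breaks. The class takes in which changing bonds share an atom and leaves out all else in a structure; in size the members go up to 10 non-hydrogen atoms. The reactant is a tertiary amine oxide: O6 is joined to N2 by a single bond and carries the negative formal charge, so two opposite formal charges sit on neighbouring atoms and the molecule is neutral overall. The aminomethyl group is a methylene carbon on N2 with a primary amino group at its other end, and that amino nitrogen is uncharged as drawn. Two bonds change, and both run to C1: C1-O6 forms and C1-N2 breaks. C1 is the atom these two bonds share, so the isopropyl group passes from N2 to O6 in the same step. The product is an alkoxyamine: O6 now bears C1 and N2, C1 bears O6 in place of N2, and N2 is a neutral nitrogen with three neighbours. Electronic energies in the gas phase, barriers from the minimum at the reactant end of the path; both levels on geometries from B3LYP-D3(BJ)/def2-SVP. From M06-2X/def2-TZVP to ωB97M-V/def2-TZVP this step's barrier goes from 59.5 kcal/mol to 56.6 kcal/mol: by -2.9 kcal/mol. The class's own record, 145 steps computed alike: a median move of -2.1 kcal/mol, eight of ten from -3.2 kcal/mol to +0.1 kcal/mol: this step lies inside that span. The class moves by -2.1 kcal/mol in the median, by less than its allowance; on a single step the median may help or not; for a next step of this class computed alike, add the class's median to its barrier at M06-2X/def2-TZVP and allow 2.2 kcal/mol either way for the barrier at ωB97M-V/def2-TZVP: in the class itself that held for eight of ten or more of the steps. This step's own barriers, 59.5 kcal/mol at M06-2X/def2-TZVP and 56.6 kcal/mol at ωB97M-V/def2-TZVP, differ by 2.9 kcal/mol; once the median is added the distance is 0.8 kcal/mol (the sum: 57.4 kcal/mol): within the allowance. This step belongs to the 145 steps counted.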